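As drawn in `CCC(=O)[C@H:8]1[CH2:6][C:9](=O)[O:5]1>>CCC(=O)[CH:8]=[O:5].O=[C:9]=[CH2:6]`, a propanoyl group and one hydrogen sit on C8, two hydrogens sit on C6, an exocyclic carbonyl oxygen sits on C9, and O5 carries no substituent. As drawn, from left to right, this step is a [2+2] cycloreversion of a beta-lactone to a ketene and a carbonyl compound. The reactant `CCC(=O)[C@H:8]1[CH2:6][C:9](=O)[O:5]1` holds a four-membered ring, and its ring atoms run in the order C8, C6, C9, O5, with O5 bonded back to C8. C6 is the methylene carbon between C8 and C9. C9 is the lactone carbonyl carbon, bonded to C6, to O5 and to the exocyclic oxygen. O5 is the ring oxygen of the ester, linking C9 to C8. C8 is a stereocentre with four different substituents: the hydrogen, the propanoyl group, C6 and O5. The ketone carbon of the propanoyl group is bonded directly to C8, so a ketone carbonyl stands next to this reacting carbon, outside the ring. An ethyl group completes the ketone on its other side. Two bonds of the ring break in this step: C6-C8 breaks, and O5-C9 breaks. The other two ring bonds remain, and each gains double-bond character: C6-C9 rises to a double bond, and C8-O5 rises to a double bond. One molecule therefore gives two. The first product, `CCC(=O)[CH:8]=[O:5]`, contains C8 and O5. Here C8 is an aldehyde carbon that still carries its hydrogen and the propanoyl group, and O5 is the aldehyde oxygen, so an aldehyde group stands directly beside a ketone group. C8 is no longer a stereocentre in this product. The second product, `O=[C:9]=[CH2:6]`, contains C6 and C9. Here C6 is the methylene end of the ketene, with its two hydrogens, and C9 is the central carbon, still bearing the oxygen that was exocyclic in the lactone. The bonds within the propanoyl group are absent from the bonds that change, and so is the bond from C9 to its exocyclic oxygen. The reacting atoms are thus the four ring atoms, and the propanoyl group stands on C8 at both ends of the step. Counted from the minimum at the reactant end of the path, the energies are electronic, at B3LYP-D3(BJ)/def2-SVP in the gas phase; how far a bond has come is measured by the share made of its change in Wiberg bond order from end to end of the path. This step's barrier is 53.8 kcal/mol and its reaction energy +27.1 kcal/mol. The saddle point in numbers: C6-C8 2.25 Å (bond order 0.33) and O5-C9 1.82 Å (bond order 0.41). 64%: so far, on the mean, the two breaking bonds have come at the saddle point; over 143 steps of the class, computed alike, the median is 62%, and the middle eight tenths run from 55% to 68%: this step lies inside that span. These steps split at their median reaction energy, +25.4 kcal/mol: the less uphill half has its saddle points at a median of 57%, the other half at 65%: in this class the bonds have come less far at the saddle points of the less uphill steps; this step is of the more uphill half. Beside two other classes computed alike, from the most downhill on, each with its median reaction energy and the median of how far the bonds have come at its saddle points: an addition of a singlet carbene to an alkyne (a cyclopropene forms), 45 steps: -66.8 kcal/mol, 26%; a six-electron ring closure of a dienylketene to a cyclohexa-2,4-dienone, 94 steps: -28.2 kcal/mol, 28%; this step's class, 143 steps: +25.4 kcal/mol, 62%. Eight of ten or more of the steps of this step's class keep within 7 points of its median; allow for as much on a next step of the class; less far the less uphill that next step is.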